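The alkenes `C[C:1](C)=[CH:2]CC#N` and `C[C:1](C)=[CH:2]C(=O)C(F)(F)F` both carry two methyl groups on C1 and one hydrogen on C2, and they differ only in the remaining group on C2: cyanomethyl in one, trifluoroacetyl in the other. Each meets `[CH:5]#[N+:7][NH-:6]`, in which the central N7 stands between the terminal carbon C5 and the terminal nitrogen N6. The cyanomethyl member, as drawn, is `[CH:5]#[N+:7][NH-:6].C[C:1](C)=[CH:2]CC#N>>C[C:1]1(C)[CH:5]=[N:7][NH:6][C@H:2]1CC#N`. The trifluoroacetyl member is drawn the same way. Two bonds form, C5-C1 and N6-C2, and the product has a five-membered ring. The change made here sits directly on an atom that gains a bond. In the cyanomethyl group a methylene carbon stands between C2 and the cyano group; in the trifluoroacetyl group the carbonyl carbon is bonded to C2 itself and carries the trifluoromethyl group.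

From the structures one would expect the cyano group to act only weakly on the alkene, with a saturated carbon between it and C2. The forecaster reasoned that the carbonyl would be conjugated with the double bond and that the trifluoromethyl group would activate it further. It expected a strongly electron-poor alkene and a narrower frontier-orbital gap with the dipole. The forecaster argued that the carbonyl should also spread the charge developing at C2. The forecaster concluded that the trifluoroacetyl member should have the lower barrier, and it guessed a figure for the gap.

For what comes next, unless something else is named, an energy here is an electronic energy at ωB97M-V/def2-TZVP on geometries from B3LYP-D3(BJ)/def2-SVP in the gas phase and a barrier is counted from the separated molecules. On the direction, the blind forecast that the trifluoroacetyl member would have the lower barrier holds: the barrier in electronic energy above the separated molecules at ωB97M-V/def2-TZVP//B3LYP-D3(BJ)/def2-SVP in the gas phase for the trifluoroacetyl member, 4.9 kcal/mol, is lower than that for the cyanomethyl member, 9.4 kcal/mol. The blind forecast of 4.0 kcal/mol for the gap by which the trifluoroacetyl member would lie below the other, both barriers taken in electronic energy above the separated molecules at ωB97M-V/def2-TZVP//B3LYP-D3(BJ)/def2-SVP in the gas phase, came out 0.5 kcal/mol too small, which counts as a hit. In the calculation, the barrier in electronic energy above the separated molecules at ωB97M-V/def2-TZVP//B3LYP-D3(BJ)/def2-SVP in the gas phase of the trifluoroacetyl member lies 4.5 kcal/mol below that of the cyanomethyl member.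

At each transition state the reacting atoms form a ring of five atoms. The group that varies stands on C2. The next bond to ask about is N6-C2. N6-C2 at the transition state of the trifluoroacetyl member, 2.62 Å, is longer than that bond at the transition state of the cyanomethyl member, 2.45 Å. For the progress of each bond, the bond orders are of Wiberg's kind, in the IAO basis, at B3LYP-D3(BJ)/def2-SVP. The share of its change in bond order that N6-C2 has made at the transition state of the trifluoroacetyl member, 15%, is smaller than that at the transition state of the cyanomethyl member, 24%.

The other forming bond joins C5 to C1. C5-C1 at the transition state of the cyanomethyl member, 2.22 Å, is longer than that bond at the transition state of the trifluoroacetyl member, 2.15 Å. The share of its change in bond order that C5-C1 has made at the transition state of the cyanomethyl member, 30%, and that at the transition state of the trifluoroacetyl member, 34%, are about the same. Within the trifluoroacetyl member, at the transition state of the trifluoroacetyl member, N6-C2 is less advanced than C5-C1. Along the path, the transition state is early in both members. For the end of the step, the reaction energy in electronic energy between the separate, relaxed molecules of the two sides at ωB97M-V/def2-TZVP//B3LYP-D3(BJ)/def2-SVP in the gas phase for the cyanomethyl member, -68.4 kcal/mol, is lower than that for the trifluoroacetyl member, -61.0 kcal/mol.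

Does the barrier go along with the C5-C1 distance at the transition state in this pair?

In this pair the lower barrier in electronic energy above the separated molecules at ωB97M-V/def2-TZVP//B3LYP-D3(BJ)/def2-SVP in the gas phase goes with the shorter C5-C1 distance at the transition state.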